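`Brc1ccc([CH2:7][OH:8])cc1.C[CH:2]=[O:6]>>Brc1ccc([CH:7]=[O:8])cc1.C[CH2:2][OH:6]` and `Brc1ccc([CH2:7][OH:8])cc1.[CH2:2]=[O:6]>>Brc1ccc([CH:7]=[O:8])cc1.[OH:6][CH3:2]`.

Taken from left to right as drawn, the one reaction is an uncatalysed transfer of two hydrogens from an alcohol to a carbonyl group and so is the other.

One group separates the two reactions: C2 carries a methyl group in the methyl member and a hydrogen in the hydrogen member. Left-hand side of the methyl member: a benzene ring with bromine para to the alcohol carbon C7, where C7 holds H7 and the hydroxyl oxygen O8, and O8 holds H8; the partner is acetaldehyde, with C2 doubly bonded to O6. The hydrogen member has the same alcohol, and its partner is formaldehyde. Right-hand side: the methyl member ends as ethanol plus the aromatic aldehyde, with C7 doubly bonded to O8; the hydrogen member ends as methanol plus that same aldehyde. For both members, H7-C2 and H8-O6 are new on the right-hand side, and H7-C7 and O8-H8 are gone. C7-O8 rises to a double bond. C2-O6 drops to a single bond. The varied group is bonded directly to C2, an atom whose bonds change, on each side: on the left-hand side C2 is the carbonyl carbon, and on the right-hand side C2 holds the former H7 and the hydroxyl oxygen O6.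

Neither the kind of energy nor the medium changes: each number is an electronic reaction energy in the gas phase; reaction energies are ranked with their signs, the more negative being the lower, and not ranked at 1.0 kcal/mol or less apart; either member's reaction energy is a difference between the separate, relaxed molecules of the two sides: right-hand side less left-hand side; at neither level is a structure relaxed again: reactants and products stand as optimised at B3LYP-D3(BJ)/def2-SVP.

The methyl member has a reaction energy of -3.2 kcal/mol at B3LYP-D3(BJ)/def2-SVP, the hydrogen member one of -8.7 kcal/mol; the difference comes to 5.5 kcal/mol, and the lower value belongs to the hydrogen member.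

Taken at B3LYP-D3(BJ)/def2-TZVP, the reaction energy is -3.2 kcal/mol in the methyl member's case and -9.5 kcal/mol in the hydrogen member's: the hydrogen member is lower in reaction energy by 6.3 kcal/mol.

Run the hydrogen member's reaction forwards and the methyl member's backwards, on paper: the energy of that exchange is the hydrogen member's reaction energy less the methyl member's.

From B3LYP-D3(BJ)/def2-SVP to B3LYP-D3(BJ)/def2-TZVP, 0.0 kcal/mol is the shift of the methyl member's reaction energy and -0.8 kcal/mol that of the hydrogen member's; that takes the difference from -5.5 kcal/mol to -6.3 kcal/mol: a change of 0.8 kcal/mol.

Within the class (249 counted pairs from 225 reactions), 0.4 kcal/mol is the median size of a difference's change, 1.0 kcal/mol that of a reaction energy's shift; in eight pairs out of ten the change is 0.8 kcal/mol or less; a lower member can be named at B3LYP-D3(BJ)/def2-SVP in 157 pairs: at B3LYP-D3(BJ)/def2-TZVP the same member is lower in 146, the other in none, and the call is too close in 11; that count includes this pair.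

Looking ahead to the next pair of this class, no correction is applied: the difference at B3LYP-D3(BJ)/def2-SVP is taken over at B3LYP-D3(BJ)/def2-TZVP, and eight times out of ten that misses by 0.8 kcal/mol or less; the lower member stays the lower in 146 of 157 pairs that can be ranked; one reaction energy alone shifts by 1.0 kcal/mol in the median, at least double the 0.4 kcal/mol of a difference; agreement between the two settings is counted; the accuracy of either level is a separate matter.

The rule, applied to this pair, misses by 0.8 kcal/mol, within the 0.8 kcal/mol allowed; the hydrogen member stays the lower member, at B3LYP-D3(BJ)/def2-SVP and at B3LYP-D3(BJ)/def2-TZVP.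

How often such an estimate holds was counted on some computed cases of the class; for further cases it may hold less often.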